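`C[Si](C)(C)[C@H:3]1[C:9](=O)[CH:2]=[C:5]1Br>>C[Si](C)(C)/[CH:3]=[C:5](\Br)[CH:2]=[C:9]=O`

`COC[C:5]1=[CH:2][C:9](=O)[C@@H:3]1[Si](C)(C)C>>COC/[C:5]([CH:2]=[C:9]=O)=[CH:3]\[Si](C)(C)C`

The two reactions drawn here belong to one class: read from left to right, each is an electrocyclic ring opening of a cyclobutenone to a vinylketene.

A single group separates the two structures: C5 bears a bromine atom in the bromo member and a methoxymethyl group in the methoxymethyl member. Each reactant is a cyclobutenone, a four-membered carbon ring that holds a ketone and a ring double bond. The ring runs from C3 through C9 and C2 to C5 and closes back to C3. C9 is the ketone carbon and carries the oxygen atom. C2 bears one hydrogen and is joined to C5 by the ring double bond. C3 bears one hydrogen and a trimethylsilyl group. In both members C9-C3 breaks and the ring opens. In the same step, C2-C5 drops to a single bond, C5-C3 rises to a double bond, and C9-C2 rises to a double bond. The varied group thus stands on a reacting atom: C5 is a shared end of C2-C5 and C5-C3, and it is bonded directly to C3, an end of the breaking bond. Each product is an open-chain vinylketene, in which C9 is doubly bonded to both C2 and its oxygen atom. C3, with its trimethylsilyl group, is the vinyl end, doubly bonded to C5, and C5 still carries the bromine atom or the methoxymethyl group.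

Each structure is optimised at B3LYP-D3(BJ)/def2-SVP, and the harmonic frequencies are computed on it at the same level; which barrier is the lower is said only for gaps over 1.0 kcal/mol; the level and the medium stay the same throughout: B3LYP-D3(BJ)/def2-SVP, in the gas phase; the zero of both barriers is the reactant at its lowest located minimum; to get the zero-point-corrected energy, the harmonic vibrations' zero-point energy is added to the electronic energy.

In electronic energy one finds a barrier of 22.5 kcal/mol for the bromo member and of 26.0 kcal/mol for the methoxymethyl member: the bromo member has the lower barrier, by 3.5 kcal/mol.

For the bromo member the barrier in the zero-point-corrected energy is 20.9 kcal/mol, for the methoxymethyl member it is 24.4 kcal/mol: the bromo member has the lower barrier, by 3.5 kcal/mol.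

The barriers move by -1.6 kcal/mol for the bromo member and by -1.6 kcal/mol for the methoxymethyl member between electronic energy and the zero-point-corrected energy: taken as the methoxymethyl member's barrier less the bromo member's, the gap is +3.5 kcal/mol before the change and after, the same to the tenth.

Taking the counted pairs of the class together, 350 pairs of 307 reactions, barriers move by 1.7 kcal/mol in the median, gaps by 0.1 kcal/mol, each taken without its sign; in eight of ten pairs the gap moves by 0.2 kcal/mol at most; where the gap is called in electronic energy, in 237 pairs, the order holds in the zero-point-corrected energy in 230, turns in none and is too close to call in 7; this pair is one of those counted.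

Turning to a further pair of the class, carry the gap over from electronic energy to the zero-point-corrected energy unchanged and allow 0.2 kcal/mol, which covers eight cases of ten; against a gap's 0.1 kcal/mol, a barrier's own median move is 1.7 kcal/mol: twice as much or more; these numbers are on the change of the kind of energy alone, not on how true the harmonic treatment is.

For this pair the gap's move is 0.0 kcal/mol: within the 0.2 kcal/mol that covers eight cases of ten; the pair's order holds: the bromo member has the lower barrier in electronic energy and in the zero-point-corrected energy.

How often such an estimate holds was counted on some computed cases of the class; for further cases it may hold less often.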